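The forecaster thought at once of the negatively charged nitrogen on seeing `CC(=O)[N-:8]/[N+:5](C)=[N:6]/C1CC1.Br[C:3]#[CH:7]>>CC(=O)[N:8]1[N:5](C)[N:6](C2CC2)[CH:7]=[C:3]1Br`. The step drawn here, read from left to right, is a 1,3-dipolar cycloaddition of an azimine to an alkyne. Partner A is `CC(=O)[N-:8]/[N+:5](C)=[N:6]/C1CC1`, which bears N5, N6 and N8, and partner B is `[CH:7]#[C:3]Br`, which bears C3 and C7.

Reading the drawing first. N8 carries the acetyl group and the formal negative charge, N5 carries the methyl group and the formal positive charge, and N6 carries the cyclopropyl ring. On the alkyne, C3 bears the bromine and C7 bears the hydrogen. Two bonds form, N6-C7 and N8-C3, and a ring closes through N8, N5, N6, C7 and C3. N6-N5 drops to a single bond, and C7-C3 goes from triple to double as drawn.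

Now the reasoning from the structures alone. The forecaster reasoned that N8 remained the nucleophilic end of the dipole despite the pull of the acetyl group. It reasoned that bromine made C3 the better electrophilic site by induction. The forecaster expected N8-C3 to be the shorter contact at the transition state and N6-C7 the longer one. It thought that alkynes reacted through fairly open transition states. For the barrier, the forecaster judged azimines to be reactive dipoles. It argued that the acetyl group would damp N8 and that the terminal alkyne was weakly activated. The forecaster weighed those points and named a figure for the free-energy barrier above the complex. It reasoned that trading a triple bond for two strong new bonds would release a lot of energy, so the transition state should sit early.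

Now the calculation, geometry first. Along the path the bonds change in one stage. The optimised saddle point has N6-C7 at 2.06 Å at the transition state, and the forecast of 2.40 Å for N6-C7 was 0.34 Å too long. Turning to the contact at the brominated carbon, the same structure has N8-C3 at 2.31 Å, and the forecast of 2.12 Å for N8-C3 was 0.19 Å too short. For scale, the path ends with N6-C7 at 1.41 Å at the product end of the path and N8-C3 at 1.43 Å.

Bond orders are Wiberg bond orders in the IAO basis and charges are IAO charges, at B3LYP-D3(BJ)/def2-SVP. How far have the bonds come at the saddle point? The two new bonds show a bond order of 0.36 for N6-C7 at the transition state and a bond order of 0.25 for N8-C3. The two bonds already present in the drawing show a bond order of 1.34 for N6-N5 and a bond order of 2.46 for C7-C3. In terms of progress, N6-C7 has made 33% of its change in bond order, and N8-C3 has made 24% of its change in bond order. The structure also has a synchronicity of 0.84 at the transition state. On average the two forming bonds stand at 29% of their change in bond order at the transition state. The blind forecast that the transition state would be early holds: this is an early transition state.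

Next, the orbitals of the two molecules. Partner A has the HOMO of partner A at -6.1 eV at B3LYP-D3(BJ)/def2-SVP and the LUMO of partner A at -2.0 eV at B3LYP-D3(BJ)/def2-SVP. Partner B has the HOMO of partner B at -7.4 eV at B3LYP-D3(BJ)/def2-SVP and the LUMO of partner B at 0.0 eV at B3LYP-D3(BJ)/def2-SVP. Pairing them across, the gap from the HOMO of partner B to the LUMO of partner A at B3LYP-D3(BJ)/def2-SVP, 5.4 eV, is smaller than the gap from the HOMO of partner A to the LUMO of partner B at B3LYP-D3(BJ)/def2-SVP, 6.1 eV. Between the partners, partner A has given up 0.05 e of charge at the transition state, and partner B has taken up 0.05 e of charge at the transition state.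

Then the energies. What follows is free energy (low modes after Grimme, 1 M) at ωB97M-V/def2-TZVP on geometries from B3LYP-D3(BJ)/def2-SVP in the gas phase wherever nothing else is named, with each barrier counted from the complex of the two partners. Splitting the cost of the saddle point by partner, the electronic distortion energy of partner A at B3LYP-D3(BJ)/def2-SVP in the gas phase, 6.8 kcal/mol, is smaller than that of partner B, 12.9 kcal/mol. Against that stands an electronic interaction energy of -11.5 kcal/mol between the two distorted partners at the transition state at B3LYP-D3(BJ)/def2-SVP in the gas phase.

Over the full path, the calculation has a -51.7 kcal/mol reaction energy in free energy (low modes after Grimme, 1 M) between the minima at the two ends of the path at ωB97M-V/def2-TZVP//B3LYP-D3(BJ)/def2-SVP in the gas phase.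

The remaining question is how high the saddle point stands above the complex, level by level. Keeping the structures of the saddle point and of the minima on both sides as B3LYP-D3(BJ)/def2-SVP gave them, the barrier in free energy (low modes after Grimme, 1 M) above the complex of the two partners in the gas phase is 16.5 kcal/mol at B3LYP-D3(BJ)/def2-SVP, 20.1 kcal/mol at B3LYP-D3(BJ)/def2-TZVP, 18.9 kcal/mol at M06-2X/6-31G(d), 15.0 kcal/mol at PBE0-D3(BJ)/def2-SVP and 21.5 kcal/mol at ωB97M-V/def2-TZVP. The blind forecast of 21.0 kcal/mol for the barrier in free energy (low modes after Grimme, 1 M) above the complex of the two partners at ωB97M-V/def2-TZVP//B3LYP-D3(BJ)/def2-SVP in the gas phase was 0.5 kcal/mol too low, which counts as a hit.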